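`CC[C@H:7]1[CH:9]=[C:5](C(F)(F)F)[O:6]1`

What happens in the opening of a four-membered oxygen ring when the group on C7 is an ethyl group in one reaction and a fluorine atom in the other?

Both reactions share one frame: a ring of four atoms, O6, C5, C9 and C7, with a double bond between C5 and C9, a trifluoromethyl group on C5, and one hydrogen each on C9 and C7. The ethyl member runs `CC[C@H:7]1[CH:9]=[C:5](C(F)(F)F)[O:6]1>>CC/[CH:7]=[CH:9]/[C:5](C(F)(F)F)=[O:6]`, and the fluoro member runs `FC(F)(F)[C:5]1=[CH:9][C@@H:7](F)[O:6]1>>FC(F)(F)[C:5](/[CH:9]=[CH:7]/F)=[O:6]`. Read atom by atom, in each drawing O6-C7 breaks and the ring opens to a chain. O6-C5 rises to a double bond, C9-C7 rises to a double bond, and C5-C9 drops to a single bond. The trifluoromethyl group stays where it was, on the atom that becomes the carbonyl carbon.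

The one change is the group on C7. That atom is one end of the bond that breaks: the change sits directly on a reacting atom. Three questions stand open. How high is the barrier in each member? What charge do the two ends of the breaking bond carry at the transition state? Where does each step end?

The barrier comes up for answer now. Unless something else is named, an energy here is an electronic energy at ωB97M-V/def2-TZVP on geometries from B3LYP-D3(BJ)/def2-SVP in the gas phase, and a barrier is counted from the reactant at its lowest located minimum. Set side by side, going from the fluoro member to the ethyl member raises the barrier in electronic energy above the reactant at its lowest located minimum at ωB97M-V/def2-TZVP//B3LYP-D3(BJ)/def2-SVP in the gas phase by 4.6 kcal/mol, from 20.5 kcal/mol to 25.1 kcal/mol.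

Next comes the transition state of each member. By bond order is meant the Wiberg bond order in the IAO basis, by charge the IAO charge, at B3LYP-D3(BJ)/def2-SVP. Placed along the path, the transition state is central in both members.

The varied group sits on the carbon end of the breaking bond, and that end is the one to ask about now. The charge on C7 at the transition state of the fluoro member, 0.37 e, is more positive than that at the transition state of the ethyl member, 0.13 e. The other end of the same bond is the ring oxygen. The charge on O6 at the transition state of the fluoro member, -0.42 e, and that at the transition state of the ethyl member, -0.43 e, are about the same.

Each step ends in its open chain, with the ring gone. For the two chains and their rings, the reaction energy in electronic energy between the separate, relaxed molecules of the two sides at ωB97M-V/def2-TZVP//B3LYP-D3(BJ)/def2-SVP in the gas phase for the fluoro member, -22.8 kcal/mol, is higher than that for the ethyl member, -24.2 kcal/mol.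

One more reading of the two barriers remains, taken from the stage that supplied the geometries: the barrier in electronic energy above the reactant at its lowest located minimum at B3LYP-D3(BJ)/def2-SVP in the gas phase for the ethyl member, 22.4 kcal/mol, is higher than that for the fluoro member, 17.7 kcal/mol.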